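`CC(=O)OC[C:5](COC(C)=O)=[O+:4][O-:1].[OH2:6]`

The bonds to be made are C5-O6 and O1-H6, and the bond to be broken is O6-H6, in the reaction `CC(=O)OC[C:5](COC(C)=O)=[O+:4][O-:1].[OH2:6]>>CC(=O)OC[C:5](COC(C)=O)([O:4][OH:1])[OH:6]`. The step drawn here, read from left to right, is a gas-phase addition of the O-H bond of a single water or alcohol molecule across a carbonyl oxide.

Read the two partners as drawn. In `CC(=O)OC[C:5](COC(C)=O)=[O+:4][O-:1]` the central carbon C5 is bonded to two methylene carbons, and each of these carries an acetate ester group. C5 is doubly bonded to O4, O4 bears a formal positive charge, and O4 is joined to O1, which bears a formal negative charge. The water molecule `[OH2:6]` has O6 bonded to H6 and to a second hydrogen. In `CC(=O)OC[C:5](COC(C)=O)([O:4][OH:1])[OH:6]` both formal charges are gone. C5 now has four single bonds: to the two methylene carbons, to O4 and to O6. O6 keeps its other hydrogen as a hydroxyl group on C5. The former H6 now stands on O1, which stays bonded to O4. C5-O4 drops to a single bond. The drawing leaves open how the path runs between these two ends.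

To follow that path, energies and bond orders need their terms. The level is B3LYP-D3(BJ)/def2-SVP in the gas phase and the energies are given in electronic energy, unless something else is named; a barrier is counted from the complex of the two partners. Charges are IAO charges and bond orders are Wiberg bond orders in the IAO basis. The bonds to watch are the three around H6 and O6: C5-O6, O1-H6 and O6-H6. In the calculation, at 1% of the stretch of the path in which the bonds change the electronic energy at B3LYP-D3(BJ)/def2-SVP in the gas phase is 5.2 kcal/mol above the complex of the two partners, with C5-O6 at 2.36 Å (bond order 0.10), O1-H6 at 1.78 Å (0.12), O6-H6 at 1.00 Å (0.76).

The path has a single stage. How high is the barrier on this path? The calculation finds a barrier in electronic energy above the complex of the two partners at B3LYP-D3(BJ)/def2-SVP in the gas phase that comes to 7.9 kcal/mol. Beside it stands a barrier in electronic energy above the complex of the two partners at ωB97M-V/def2-TZVP//B3LYP-D3(BJ)/def2-SVP in the gas phase that comes to 8.1 kcal/mol.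

Where does the transition state lie? The transition state lies at 36% of the stretch of the path in which the bonds change. And how far have C5-O6, O1-H6 and O6-H6 come there in bond order? The three forming and breaking bonds have made 26% of their change in bond order at the transition state, on average: by that measure (under 40% early, over 60% late) it is early; where it lies on the way, in per cent of the stretch, is another measure.

Now the two bonds at H6. How do O1-H6 and O6-H6 compare at the transition state? At the transition state, O1-H6 and O6-H6 are about equally far along. And over the whole path, do these two change together or one after the other? Along the path O1-H6 and O6-H6 change together.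

The third bond to ask about is C5-O6. At which point of the stretch is each of the three bonds half changed? C5-O6 is half changed at 47% of the stretch of the path in which the bonds change, O1-H6 is half changed at 46% of that stretch and O6-H6 is half changed at 47% of that stretch.

The atoms to look at once more are C5, O6, O1 and H6. On the computed path, at 99% of the stretch of the path in which the bonds change the electronic energy at B3LYP-D3(BJ)/def2-SVP in the gas phase is 29.7 kcal/mol below the complex of the two partners, with C5-O6 at 1.43 Å (bond order 0.94), O1-H6 at 0.98 Å (0.80), O6-H6 at 1.84 Å (0.07). The point at 99% of that stretch is not the path's end: its energy stands 3.4 kcal/mol above the minimum at the product end of the path. The calculation gives a reaction energy in electronic energy between the minima at the two ends of the path at B3LYP-D3(BJ)/def2-SVP in the gas phase that comes to -33.1 kcal/mol.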